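What do the drawn structures tell before any energy is asked for? The diene partner is `Br[c:6]1[cH:5][cH:4]o[cH:1]1`, a ring of five atoms with one oxygen. The oxygen sits between C1 and C4, both of which carry a hydrogen. The bromine stands on C6, the neighbour of C1, while C5, the neighbour of C4, bears only hydrogen. The other partner is `CC/[CH:9]=[CH:8]/[N+](=O)[O-]`. Its nitro group stands on C8 and its ethyl group on C9, on opposite sides of the double bond.

Which bonds must change to reach `CC[C@H:9]1[C@@H:4]2O[C@@H:1]([C:6](Br)=[CH:5]2)[C@@H:8]1[N+](=O)[O-]`? Two bonds are new: C4-C9 forms and C1-C8 forms. C5-C6 rises to a double bond. C4-C5 drops to a single bond, C6-C1 drops to a single bond, and C9-C8 drops to a single bond. So the carbon bearing the nitro group ends up joined to the ring carbon next to the bromine-bearing one, and the oxygen becomes a bridge in the bicyclic product. At the saddle point the reacting atoms form a ring of six atoms, and its shape is exo.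

How was that saddle point located? It and the minima on both sides were optimised at B3LYP-D3(BJ)/def2-SVP in the gas phase; every other level named below is a single point on those structures.

How high is the barrier, and how does the number depend on the level that is asked? A convention is needed before any energy: unless something else is named, an energy here is an electronic energy at B3LYP-D3(BJ)/def2-SVP in the gas phase, and a barrier is counted from the separated molecules. With that settled, keeping the structures of the saddle point and of the minima on both sides as B3LYP-D3(BJ)/def2-SVP gave them, the barrier in electronic energy above the separated molecules in the gas phase is 15.6 kcal/mol at B3LYP-D3(BJ)/def2-SVP, 14.6 kcal/mol at B3LYP-D3(BJ)/6-31G(d), 15.2 kcal/mol at M06-2X/6-31G(d), 12.0 kcal/mol at PBE0-D3(BJ)/def2-SVP, 15.0 kcal/mol at PBE0-D3(BJ)/def2-TZVP and 21.2 kcal/mol at ωB97X-D/def2-TZVP.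

What does the step give back? At the geometry's own level the calculation finds a reaction energy of -12.3 kcal/mol in electronic energy between the separate, relaxed molecules of the two sides at B3LYP-D3(BJ)/def2-SVP in the gas phase. The other basis set with this functional yields a reaction energy of -13.8 kcal/mol in electronic energy between the separate, relaxed molecules of the two sides at B3LYP-D3(BJ)/6-31G(d)//B3LYP-D3(BJ)/def2-SVP in the gas phase. Next stands a reaction energy of -18.0 kcal/mol in electronic energy between the separate, relaxed molecules of the two sides at M06-2X/6-31G(d)//B3LYP-D3(BJ)/def2-SVP in the gas phase. The two further single points of one functional come out as a reaction energy of -21.0 kcal/mol in electronic energy between the separate, relaxed molecules of the two sides at PBE0-D3(BJ)/def2-SVP//B3LYP-D3(BJ)/def2-SVP in the gas phase and a reaction energy of -16.7 kcal/mol in electronic energy between the separate, relaxed molecules of the two sides at PBE0-D3(BJ)/def2-TZVP//B3LYP-D3(BJ)/def2-SVP in the gas phase. The remaining one has a reaction energy of -13.2 kcal/mol in electronic energy between the separate, relaxed molecules of the two sides at ωB97X-D/def2-TZVP//B3LYP-D3(BJ)/def2-SVP in the gas phase.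

How does each barrier stand against that of the geometry's own level? In the same order, going from B3LYP-D3(BJ)/def2-SVP to B3LYP-D3(BJ)/6-31G(d)//B3LYP-D3(BJ)/def2-SVP, in electronic energy in the gas phase, lowers the barrier, counted from the separated molecules, by 1.1 kcal/mol. Going from B3LYP-D3(BJ)/def2-SVP to M06-2X/6-31G(d)//B3LYP-D3(BJ)/def2-SVP, in electronic energy in the gas phase, moves the barrier, counted from the separated molecules, by 0.4 kcal/mol, which counts as about the same. Going from B3LYP-D3(BJ)/def2-SVP to PBE0-D3(BJ)/def2-SVP//B3LYP-D3(BJ)/def2-SVP, in electronic energy in the gas phase, lowers the barrier, counted from the separated molecules, by 3.6 kcal/mol. Going from B3LYP-D3(BJ)/def2-SVP to PBE0-D3(BJ)/def2-TZVP//B3LYP-D3(BJ)/def2-SVP, in electronic energy in the gas phase, moves the barrier, counted from the separated molecules, by 0.6 kcal/mol, which counts as about the same. Going from B3LYP-D3(BJ)/def2-SVP to ωB97X-D/def2-TZVP//B3LYP-D3(BJ)/def2-SVP, in electronic energy in the gas phase, raises the barrier, counted from the separated molecules, by 5.5 kcal/mol.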